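Tert-butyl member: `CC(C)(C)c1cccc[c:6]1[O:7][C:2](C)=[S:4]>>CC(C)(C)c1cccc[c:6]1[S:4][C:2](C)=[O:7]`

Phenoxy member: `C[C:2](=[S:4])[O:7][c:6]1ccccc1Oc1ccccc1>>C[C:2]([S:4][c:6]1ccccc1Oc1ccccc1)=[O:7]`

One class holds both reactions shown: taken from left to right as drawn, either one is a 1,3 shift of an aryl group from oxygen to sulfur in O-aryl thiono compounds.

The single change between the two structures: the tert-butyl member has a tert-butyl group on the benzene ring where the phenoxy member has a phenoxy group, an oxygen that links this ring to a second benzene ring. The labels name the same atoms in both members, and the bond changes are the same in both. On the left-hand side, the ring carbon C6 carries O7, and O7 links it to C2, which holds S4 by a double bond. On the right-hand side, C6 carries S4, and S4 links it to C2, which holds O7 by a double bond. The new bond is C6-S4, and C6-O7 is gone. O7-C2 rises to a double bond, and C2-S4 drops to a single bond.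

Now the position of the changed group. It stands on an unlabelled ring carbon directly bonded to C6, on both sides of each reaction, so it is next to an atom whose bonds change and on none of those atoms itself. The tert-butyl group is attached through its quaternary carbon, the phenoxy group through its oxygen. On the left-hand side, the group and O7 occupy neighbouring ring positions. On the right-hand side, the group and S4 occupy them.

Structures are not part of the comparison: reactants and products are those optimised at B3LYP-D3(BJ)/def2-SVP for both levels; either member's reaction energy is a difference between the reactant and the product, each at its lowest located minimum: right-hand side less left-hand side; what is compared throughout is the electronic reaction energy in the gas phase; reaction energies are ranked with their signs, the more negative being the lower, and not ranked at 1.0 kcal/mol or less apart.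

At M06-2X/def2-TZVP, -7.5 kcal/mol is computed as the reaction energy of the tert-butyl member, -11.6 kcal/mol as that of the phenoxy member; the two differ by 4.1 kcal/mol, with the phenoxy member the lower.

The tert-butyl member's reaction energy at ωB97M-V/def2-TZVP amounts to -9.2 kcal/mol, the phenoxy member's to -13.3 kcal/mol, so that the phenoxy member lies 4.1 kcal/mol lower.

On paper, the phenoxy member's reaction forwards and the tert-butyl member's backwards add up to an exchange, whose energy is the phenoxy member's reaction energy less the tert-butyl member's.

The step from M06-2X/def2-TZVP to ωB97M-V/def2-TZVP changes the reaction energy of the tert-butyl member by -1.7 kcal/mol and that of the phenoxy member by -1.7 kcal/mol; the difference is -4.1 kcal/mol both times: unchanged to the tenth.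

For 160 counted pairs from 145 reactions of the class, a pair's difference changes by a median of 0.1 kcal/mol, against 1.3 kcal/mol for a reaction energy alone, both as sizes; in eight pairs out of ten the change is 0.2 kcal/mol or less; a lower member is named at M06-2X/def2-TZVP in 52 pairs; at ωB97M-V/def2-TZVP that member stays lower in 50, gives way in none, and the call is too close in 2; this pair is one of the pairs counted for the class.

In the case of one more pair from this class, the difference at ωB97M-V/def2-TZVP can be put equal to the one at M06-2X/def2-TZVP, a rule that is off by 0.2 kcal/mol or less eight times out of ten; the ranking is kept in 50 of 52 ranked pairs; single reaction energies are shifted at least twice as much, 1.3 kcal/mol against 0.1 kcal/mol in the median; whether either level is right in itself, these counts do not say.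

The rule holds exactly here: the difference is the same to the tenth at both settings; the ranking is the same both times: the phenoxy member lies lower at M06-2X/def2-TZVP and at ωB97M-V/def2-TZVP.

How often such an estimate holds was counted on some computed cases of the class; for further cases it may hold less often.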